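Which atoms of this azide and this alkyne end up bonded to each other, and what is attached to them?

Start with the groups on the reacting atoms, as drawn in `CS(=O)(=O)[N:3]=[N+:4]=[N-:8].C[C:1]#[C:5]c1cccc(C#N)c1>>CS(=O)(=O)[n:3]1[n:4][n:8][c:1](C)[c:5]1-c1cccc(C#N)c1`. As drawn, from left to right, this step is a 1,3-dipolar cycloaddition of an azide to an alkyne.

On the left stands the azide, a chain of three nitrogens: N3, N4 and N8. N3 carries a methanesulfonyl group, a sulfur with two oxygens and a methyl group. N4 bears the formal positive charge. N8, the end atom of the chain, bears the formal negative charge and has no substituent. Beside the azide stands the alkyne, with C1 and C5 joined by a triple bond. C1 carries a methyl group. C5 carries a benzene ring, and that ring has a cyano group in the meta position to its point of attachment.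

On the right stands one molecule, built from both partners: a triazole. Its five-membered ring holds three nitrogens and two carbons. Two bonds form. The new bond N3-C5 joins the nitrogen bearing the methanesulfonyl group to the carbon bearing the benzene ring, and the new bond N8-C1 joins the end nitrogen to the carbon bearing the methyl group. The drawing marks no bond as broken. C5-C1 is a triple bond on the left and a ring bond on the right. N4-N8 is a double bond on the left and a ring bond on the right. The formal charges of the azide are absent from the product.

The comparison is of electronic energies in the gas phase; by reaction energy is meant the difference between the separate, relaxed molecules of the two sides; the two levels differ in how the energy is computed, not in the structures: the geometries are those of B3LYP-D3(BJ)/def2-SVP. At M06-2X/def2-TZVP this step's reaction energy is -57.9 kcal/mol; at ωB97M-V/def2-TZVP it is -62.4 kcal/mol; that is a shift of -4.5 kcal/mol. For this class (427 counted steps), the median shift is -3.5 kcal/mol and eight of ten fall between -4.5 kcal/mol and -3.1 kcal/mol; this step is among those counted and lies at the lower end of that span. For a further step in this class, the estimate of the reaction energy at ωB97M-V/def2-TZVP is the value at M06-2X/def2-TZVP less 3.5 kcal/mol, usually to within 1.0 kcal/mol, that span's farthest reach from its median; what the margin covers is the shift's spread among the counted steps, not the error of either level. Worked on this step, -57.9 kcal/mol less 3.5 kcal/mol makes -61.4 kcal/mol; the calculation at ωB97M-V/def2-TZVP has -62.4 kcal/mol; the two values lie 1.0 kcal/mol apart, inside the margin.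

How often such an estimate holds was counted on some computed cases of the class; for further cases it may hold less often.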